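`[CH2:4]=[N+:1]=[N-:9].CC(C)N1C(=O)[CH:6]=[CH:7]C1=O`

Two bonds have to be made and none broken outright, C4-C6 and N9-C7, in the reaction `[CH2:4]=[N+:1]=[N-:9].CC(C)N1C(=O)[CH:6]=[CH:7]C1=O>>CC(C)N1C(=O)[C@@H:6]2[CH2:4][N:1]=[N:9][C@@H:7]2C1=O`. As drawn, from left to right, this step is a 1,3-dipolar cycloaddition of a diazo compound to an alkene. One molecule on the left is diazomethane, `[CH2:4]=[N+:1]=[N-:9]`, a chain of three atoms: C4 carries two hydrogens and is doubly bonded to N1, and N1, with the formal positive charge, is doubly bonded to the terminal N9, with the formal negative charge. The other molecule, `CC(C)N1C(=O)[CH:6]=[CH:7]C1=O`, is a maleimide, a five-membered ring of one nitrogen and four carbons. Two carbonyl carbons flank the ring nitrogen, which bears an isopropyl group, and C6 and C7 are joined by the ring's carbon-carbon double bond. Each of C6 and C7 carries one hydrogen and is bonded to a carbonyl carbon. On the right stands a single bicyclic molecule, `CC(C)N1C(=O)[C@H:7]2[N:9]=[N:1][CH2:4][C@H:6]2C1=O`. C4-C6 and N9-C7 are new, and C4-N1 and C6-C7 each drop to a single bond. C4, N1, N9, C7 and C6 make up a new five-membered ring, drawn with a double bond between the two nitrogens and with no formal charge on either. This ring shares C6-C7 with the imide ring, and C6 and C7 are stereocentres. The comparison is of electronic energies in the gas phase; the geometries come from B3LYP-D3(BJ)/def2-SVP and stay the same at both levels; a reaction energy is the difference between the separate, relaxed molecules of the two sides. This step's reaction energy reads -36.7 kcal/mol at M06-2X/def2-TZVP and -40.3 kcal/mol at ωB97M-V/def2-TZVP: a shift of -3.6 kcal/mol. For this class (719 counted steps), the shift has its median at -4.3 kcal/mol; -4.9 kcal/mol to -3.6 kcal/mol holds eight of ten; among those counted, this step lies at the upper end of that span. For a further step in this class, take 4.3 kcal/mol off the value at M06-2X/def2-TZVP, and the result estimates its reaction energy at ωB97M-V/def2-TZVP, with a margin of 0.7 kcal/mol, as far as that span reaches from the median; that margin is on the change of level alone. For this step the rule yields -36.7 kcal/mol less 4.3 kcal/mol, that is -41.0 kcal/mol; the calculation at ωB97M-V/def2-TZVP has -40.3 kcal/mol, a gap of 0.7 kcal/mol, inside the margin.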